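`CCc1cccc[c:3]1[N+:5]#[C-:7]`

Step notes, starting with what sits on the reacting atoms: ring carbon C3 carries the isocyano group through N5, and the ring carbon next door carries an ethyl group. The step as drawn is `CCc1cccc[c:3]1[N+:5]#[C-:7]>>CCc1cccc[c:3]1[C:7]#[N:5]`. As drawn, from left to right, this step is a rearrangement of an isocyanide to a nitrile.

The left-hand molecule is a six-membered benzene ring with those two substituents side by side. In its isocyano group, N5 is the atom tied to the ring and C7 is the terminal atom, with a triple bond between them. The drawing puts a formal plus charge on N5 and a formal minus charge on C7. The right-hand molecule is a nitrile with a cyano group at C3. There C7 is the atom tied to the ring, N5 is the terminal atom, and neither carries a formal charge. Each side is a single molecule, and the two are isomers. One bond is new on the product side: C3-C7, which joins the ring to the carbon that on the left is bonded to N5 alone. One bond is gone: C3-N5, the link that tied N5 to the ring on the left.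

A reaction energy here is the product side's energy less the reactant side's, taken between the reactant and the product, each at its lowest located minimum; throughout this class one molecule becomes another; the level is B3LYP-D3(BJ)/def2-SVP in the gas phase, for geometries and harmonic frequencies too; 298.15 K, every species an ideal gas at 1 atm. The electronic reaction energy of this step, -19.1 kcal/mol, becomes -18.9 kcal/mol in free energy: the correction amounts to +0.2 kcal/mol. Over 14,077 computed steps of every class in which one molecule becomes another (up to 26 non-hydrogen atoms), around a median of 0.0 kcal/mol, four in five of the corrections lie from -1.7 kcal/mol to +2.8 kcal/mol; where no class is known, nothing is added to the electronic reaction energy; keep a margin of 2.8 kcal/mol. In this class by itself 192 steps are counted: a median correction of +0.4 kcal/mol, with four in five from +0.1 kcal/mol to +0.5 kcal/mol; this step's own correction lies inside that range. The finer rule puts the reaction energy in free energy of a further step of the class at its electronic reaction energy plus 0.4 kcal/mol, margin 0.3 kcal/mol (how far that range reaches from its median); the margins told here describe the correction's spread, not the reaction energy's accuracy. Here the rule by the count of molecules leaves -19.1 kcal/mol as it stands, and the calculation gives -18.9 kcal/mol: a gap of 0.2 kcal/mol, inside that rule's margin of 2.8 kcal/mol. The class's rule, worked likewise: -19.1 kcal/mol plus 0.4 kcal/mol gives -18.7 kcal/mol, 0.2 kcal/mol from the computed -18.9 kcal/mol, inside the class's margin of 0.3 kcal/mol; the two estimates are equally close.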